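The step as drawn is `CN(C)C(=O)[C:5]1=[CH:9][C@H:8]2[O:11][C:6](=O)[C@:10]1(Cl)[CH:4]=[CH:2]2>>O=[C:6]=[O:11].CN(C)C(=O)[c:5]1[c:10](Cl)[cH:4][cH:2][cH:8][cH:9]1`. As drawn, from left to right, this step is a retro-Diels-Alder loss of carbon dioxide from the bicyclic adduct of a 2-pyrone and an alkyne. C10, a bridgehead carbon, bears a chlorine atom and is bonded to the carbonyl carbon C6, to C4 and to C5. C5, directly beside it, carries the dimethylamide group through that group's carbonyl carbon, and a double bond joins it to C9, which bears one hydrogen. The other bridgehead, C8, bears one hydrogen and is bonded to the ring oxygen O11, to C9 and to C2. A further double bond joins C2 and C4, each with one hydrogen. Three bridges of two atoms link C8 and C10: C9 with C5, C2 with C4, and O11 with C6. The bridge of O11 and C6 is a lactone unit, and C6 carries a carbonyl oxygen as well. The two carbon bridges and the two bridgeheads make up a six-membered carbocycle holding two double bonds. Two bonds break: C10-C6 and C8-O11. Each ties a bridgehead to the lactone bridge, and with both gone that bridge leaves as carbon dioxide, in which O11-C6 rises to a double bond and C6 bears its two oxygens alone. The other product holds what is new in the carbocycle: a benzene ring, with C10 as its chlorine-bearing carbon and C8 as a ring carbon with one hydrogen. Gas phase, electronic energies, barriers from the reactant at its lowest located minimum; the geometries come from B3LYP-D3(BJ)/def2-SVP. This step's barrier reads 14.6 kcal/mol at B3LYP/def2-SVP and 14.9 kcal/mol at B3LYP-D3(BJ)/def2-SVP, a move by +0.3 kcal/mol. That move has a median of -0.4 kcal/mol in its class (357 steps computed alike) and runs from -0.7 kcal/mol to -0.1 kcal/mol in eight of ten: this step lies over the upper end of that span. For a next step computed alike expect the barrier at B3LYP-D3(BJ)/def2-SVP within 0.3 kcal/mol of its barrier at B3LYP/def2-SVP plus the class's median: in the class itself that held for eight of ten or more of the steps. Taken as it is, this step's barrier at B3LYP/def2-SVP misses the one at B3LYP-D3(BJ)/def2-SVP by 0.3 kcal/mol; adding the median gives 14.2 kcal/mol and leaves 0.7 kcal/mol: outside the allowance; on this step the median added makes the miss larger, not smaller. The 357 steps counted include this step.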